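Both reactions start from the same partner, `CC(C)/[CH:4]=[S+:9]/[O-:1]`, in which C4 carries an isopropyl group and one hydrogen and is double-bonded to S9. S9 in turn carries O1, with a formal positive charge on S9 and a formal negative one on O1. The other partner is a terminal alkyne: `[CH:8]#[C:6]C(C)(C)C` in one member, `[CH:8]#[C:6][Si](C)(C)C` in the other. In each alkyne C8 bears hydrogen and C6 bears the group that varies, tert-butyl in one member and trimethylsilyl in the other. Two bonds form, C4-C8 and O1-C6, and the drawn product is a five-membered ring of C4, S9, O1, C6 and C8. The varied group sits directly on an atom that gains a bond, and next to C8, which gains one as well.

From these structures the forecaster reasoned that a group on C6 would bear directly on the approach of O1. The forecaster argued that the short carbon-carbon bond of the tert-butyl group would keep its three methyl groups close to the incoming oxygen. The long silicon-carbon bonds of the trimethylsilyl group should push the same three methyl groups away from C6. The forecaster expected the alkyl group to raise the acceptor orbital of the alkyne and the silyl group to lower it. The forecaster also held that a silyl group should polarize the triple bond toward attachment of oxygen at C6, which is probably mistaken, since a silyl group tends to make its own carbon the more negative end. The forecaster concluded that the trimethylsilyl member would have the lower barrier and that the gap could be given as a definite figure.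

Barriers are counted from the separated molecules; unless something else is named they are given in electronic energy, in the gas phase, at ωB97M-V/def2-TZVP//B3LYP-D3(BJ)/def2-SVP. The blind forecast that the trimethylsilyl member would have the lower barrier holds: the barrier in electronic energy above the separated molecules at ωB97M-V/def2-TZVP//B3LYP-D3(BJ)/def2-SVP in the gas phase for the trimethylsilyl member, 18.6 kcal/mol, is lower than that for the tert-butyl member, 19.9 kcal/mol. On the size of the gap, the blind forecast of 2.0 kcal/mol for the gap by which the trimethylsilyl member would lie below the other, both barriers taken in electronic energy above the separated molecules at ωB97M-V/def2-TZVP//B3LYP-D3(BJ)/def2-SVP in the gas phase, came out 0.7 kcal/mol too large, which counts as a hit. In the calculation, the barrier in electronic energy above the separated molecules at ωB97M-V/def2-TZVP//B3LYP-D3(BJ)/def2-SVP in the gas phase of the trimethylsilyl member lies 1.3 kcal/mol below that of the tert-butyl member. Taken with the method that supplied the geometries, the barrier in electronic energy above the separated molecules at B3LYP-D3(BJ)/def2-SVP in the gas phase for the tert-butyl member, 8.5 kcal/mol, is higher than that for the trimethylsilyl member, 6.3 kcal/mol.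

The next question concerns the transition states, where the reacting atoms form a ring of five atoms in both members. The charges are IAO charges and the bond orders are of Wiberg's kind, in the IAO basis, at B3LYP-D3(BJ)/def2-SVP. The varied group stands on C6. The bond to ask about next is O1-C6, and C4-C8 is its counterpart. At the transition state of the tert-butyl member, C4-C8 is further along than O1-C6, and C4-C8 is further along than O1-C6 at the transition state of the trimethylsilyl member. Along the path, the transition state is early in both members. For the remaining measures of the saddle point, the two members are about the same in the mean share of their change in bond order that the two forming bonds have made, the charge on C4, the charge on O1 and the synchronicity, all at the transition state. At the end of the step, the reaction energy in electronic energy between the separate, relaxed molecules of the two sides at ωB97M-V/def2-TZVP//B3LYP-D3(BJ)/def2-SVP in the gas phase for the tert-butyl member, -55.2 kcal/mol, is lower than that for the trimethylsilyl member, -46.5 kcal/mol.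

The charges on the two alkyne carbons come next. On the carbon that bears the varied group, the charge on C6 at the transition state of the trimethylsilyl member, -0.24 e, is more negative than that at the transition state of the tert-butyl member, 0.05 e. At its neighbour in the triple bond, the charge on C8 at the transition state of the tert-butyl member, -0.26 e, is more negative than that at the transition state of the trimethylsilyl member, -0.21 e. Which charge at the transition state goes with the lower barrier in this pair?

In this pair the lower barrier in electronic energy above the separated molecules at ωB97M-V/def2-TZVP//B3LYP-D3(BJ)/def2-SVP in the gas phase goes with the less negative charge on C8 at the transition state.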